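`CCC[C-:9]([C:7](C)=[CH2:1])[N+:8](C)=[CH2:3]>>CCC[C:9]1=[C:7](C)[CH2:1][CH2:3][N:8]1C`

`C[C:7](=[CH2:1])[C-:9](C#N)[N+:8](C)=[CH2:3]>>C[C:7]1=[C:9](C#N)[N:8](C)[CH2:3][CH2:1]1`

As drawn, from left to right, either reaction is a 1,5-electrocyclisation of a C-vinyl azomethine ylide.

Both reactions start from the same open chain of five atoms, C1, C7, C9, N8 and C3, and close it the same way. C1 is a methylene end, doubly bonded to C7, and C7 carries a methyl group. C9 stands between C7 and N8 and bears the formal negative charge. N8 bears the formal positive charge, carries a methyl group of its own and is doubly bonded to C3, the other methylene end. The one new bond is C3-C1, between the two methylene ends, and no bond breaks as drawn. In the same step C7-C1 drops to a single bond, N8-C3 drops to a single bond and C9-C7 rises to a double bond, which leaves both formal charges gone. The single change between the two is the group on C9: the propyl member has a propyl chain there, the cyano member a cyano group. C9 is no end of the new bond; it lies two bonds from C1 and two bonds from C3. Each product is a neutral five-membered ring of C1, C7, C9, N8 and C3, with its double bond at C9-C7, the methyl groups still on C7 and N8, and the propyl or cyano group still on C9.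

One set of geometries, from B3LYP-D3(BJ)/def2-SVP, serves both kinds of energy, and the harmonic frequencies come from there too; a barrier means, for both members, the height above the reactant at its lowest located minimum; which barrier is the lower is said only for gaps over 1.0 kcal/mol; the level and the medium stay the same throughout: B3LYP-D3(BJ)/def2-SVP, in the gas phase; a free energy here means 298.15 K and an ideal gas at 1 atm for every molecule.

In electronic energy the barrier is 8.8 kcal/mol for the propyl member and 12.4 kcal/mol for the cyano member; the propyl member's is the lower by 3.6 kcal/mol.

For the propyl member the barrier in free energy is 8.6 kcal/mol, for the cyano member it is 12.0 kcal/mol; between the two lies a gap of 3.4 kcal/mol, the propyl member being the lower.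

With the change of the kind of energy the propyl member's barrier moves by -0.2 kcal/mol and the cyano member's by -0.4 kcal/mol; taken as the cyano member's barrier less the propyl member's, the gap is +3.6 kcal/mol in electronic energy and +3.4 kcal/mol in free energy, a move of 0.2 kcal/mol.

Taking the counted pairs of the class together, 141 pairs of 99 reactions, the median size of a barrier's move is 0.3 kcal/mol, that of a gap's move 0.3 kcal/mol; 0.5 kcal/mol or less is the move of eight gaps in ten; among the 72 pairs with a called gap in electronic energy the order is the same in free energy for 69, the other way round for none and too close to call for 3; this pair is among those counted.

Where a further pair of the class comes in, the estimate of the gap in free energy is the gap in electronic energy, to within 0.5 kcal/mol in eight cases of ten; a barrier by itself moves by 0.3 kcal/mol in the median, no further than a gap (0.3 kcal/mol); how true the harmonic treatment is lies outside these numbers.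

Here the gap moves by 0.2 kcal/mol, which is within the allowance of 0.5 kcal/mol; the propyl member has the lower barrier in electronic energy and in free energy alike: the order holds.

How often such an estimate holds was counted on some computed cases of the class; for further cases it may hold less often.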